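The forecaster thought at once of a degenerate shift, because it judged reactant and product to be the same molecule. The structure in question is `O=[N+]([O-])[C:4](=[CH2:1])[CH2:3][CH2:6][C:9]([N+](=O)[O-])=[CH2:5]`, a chain of six carbons with a methylene group at either end and a nitro group on C4 and on C9.

What changes can be read off the drawing. C3-C6, the link between the two inner methylene carbons, breaks. C1-C5 forms between the two terminal methylene carbons. C1-C4 drops to a single bond and C9-C5 drops to a single bond, whereas C4-C3 rises to a double bond and C6-C9 rises to a double bond. The reacting atoms form a ring of six atoms at the saddle point, and its shape is a boat.

Where on the path would the saddle point lie? The forecaster reasoned that identical ends leave no energy difference between them, so it expected a central transition state with the two partial bonds of equal length.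

How long would those partial bonds be? The forecaster pictured the saddle point as two allyl fragments, each with its nitro group on the middle carbon. It reasoned, mistakenly, that conjugating groups at those positions, which in fact favour a tight, cyclohexanediyl-like structure, would stabilise an arrangement in which the fragments cling to each other only weakly. The two partial bonds should therefore be stretched beyond those of the unsubstituted diene, in the forecaster's view.

How high would the barrier be? The forecaster assumed that the same delocalisation would bring the barrier down from that of the parent diene. It also thought that the boat would pay for an eclipsed geometry and for a destabilising interaction of the two fragments across the ring. It expected the outcome to be the parent boat barrier reduced by the help of two nitro groups.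

Now the geometry of the optimised saddle point. The closing contact appears as C1-C5 measuring 2.08 Å at the transition state, on its way to C1-C5 measuring 1.55 Å at the product end of the path. The blind forecast of 2.35 Å for C1-C5 at the transition state is 0.27 Å longer than the calculated value.

The other partial bond starts from C3-C6 measuring 1.55 Å at the reactant end of the path, and the saddle point has C3-C6 measuring 2.08 Å at the transition state. For this distance, the forecast of 2.35 Å for C3-C6 is 0.27 Å longer than the calculated value.

How far have the bonds come? A convention is needed here: by bond order is meant the Wiberg bond order in the IAO basis, by charge the IAO charge, at B3LYP-D3(BJ)/def2-SVP. The saddle point shows a C1-C5 bond order of 0.47 at the transition state and a C3-C6 bond order of 0.47. Around the rest of the ring the optimised structure has a C4-C3 bond order of 1.40 and a C6-C9 bond order of 1.40. Beside these stand a C1-C4 bond order of 1.40 and a C9-C5 bond order of 1.40. In terms of progress, the two forming and breaking bonds have made 50% of their change in bond order on average. The computed measure of how evenly the bonds change is a synchronicity of 0.97 at the transition state, and the path runs in one stage. On the position along the path, the blind forecast that the transition state would be central holds: this is a central transition state.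

What remains is the height of the climb. As to conventions, energies are given in electronic energy at ωB97M-V/def2-TZVP//B3LYP-D3(BJ)/def2-SVP in the gas phase, unless something else is named, and a barrier is counted from the minimum at the reactant end of the path. Between the two ends the calculation finds a reaction energy of 0.0 kcal/mol in electronic energy between the minima at the two ends of the path at ωB97M-V/def2-TZVP//B3LYP-D3(BJ)/def2-SVP in the gas phase. The boat saddle point stands at a barrier in electronic energy above the minimum at the reactant end of the path at ωB97M-V/def2-TZVP//B3LYP-D3(BJ)/def2-SVP in the gas phase that comes to 42.8 kcal/mol. The blind forecast of 34.0 kcal/mol for the barrier in electronic energy above the minimum at the reactant end of the path at ωB97M-V/def2-TZVP//B3LYP-D3(BJ)/def2-SVP in the gas phase lies 8.8 kcal/mol under the calculated value.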